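`C[C:8](C)=[N+:7]=[N-:3].[OH2:9]`

Let's begin with what we can see on the board. Two methyl groups sit on C8, and C8 carries a chain of two nitrogens: N7 with a formal positive charge, then N3 at the end with a formal negative charge. The partner is one water molecule, with O9 bearing H9. We write the step out as `C[C:8](C)=[N+:7]=[N-:3].[OH2:9]>>C[CH:8](C)/[N:7]=[N:3]\[OH:9]`. Reading across the arrow, the O9-N3 bond forms, the C8-H9 bond forms and the O9-H9 bond breaks, while C8-N7 drops to a single bond. H9 ends up on C8, and the hydroxyl group ends up on N3.

The saddle point and the minima on both sides are optimised at B3LYP-D3(BJ)/def2-SVP, and every other level we look at is a single point on those geometries. That leaves us two open questions. How high does this saddle point lie above water and its partner, kept apart? And how far does that number differ from level to level?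

Energies are given in electronic energy at B3LYP-D3(BJ)/def2-SVP in the gas phase, unless something else is named, and a barrier is counted from the separated molecules. For this step, the calculation finds a barrier in electronic energy above the separated molecules at B3LYP-D3(BJ)/def2-SVP in the gas phase that comes to 35.9 kcal/mol.

Two further levels stand on the board, and both carry the same basis set, so we take one functional after the other. We start with M06-2X/def2-TZVP, where the same structures have a barrier in electronic energy above the separated molecules at M06-2X/def2-TZVP//B3LYP-D3(BJ)/def2-SVP in the gas phase that comes to 43.6 kcal/mol. Set against B3LYP-D3(BJ)/def2-SVP, M06-2X/def2-TZVP//B3LYP-D3(BJ)/def2-SVP raises the barrier, counted from the separated molecules, by 7.7 kcal/mol, both in electronic energy in the gas phase.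

Now we write up ωB97M-V/def2-TZVP, and on those geometries we have a barrier in electronic energy above the separated molecules at ωB97M-V/def2-TZVP//B3LYP-D3(BJ)/def2-SVP in the gas phase that comes to 39.3 kcal/mol. Set against B3LYP-D3(BJ)/def2-SVP, ωB97M-V/def2-TZVP//B3LYP-D3(BJ)/def2-SVP raises the barrier, counted from the separated molecules, by 3.5 kcal/mol, both in electronic energy in the gas phase.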